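`O=[CH2:5].N/[N:7]=[N:4]/[C-:9]=[NH2+]`

Let us start with the bonds that have to be made and broken. C5-H5 breaks in the aldehyde; C9-H5 forms and N7-C5 forms. The two partners are `O=[CH2:5]` and `N/[N:7]=[N:4]/[C-:9]=[NH2+]`, and what we are heading for is `N/[CH:9]=[N:4]/[N:7](N)[CH:5]=O`.

We read the drawing slowly. H5 sits on the carbonyl carbon C5. C9 is drawn with a negative formal charge, next to a positively charged terminal nitrogen. C9 is bonded to N4, and N4 is bonded to N7, which also carries an amino group. In the product the former H5 is on C9, C5 is on N7 and keeps its oxygen, and the double bond drawn between N7 and N4 has become a single one, as has the one between C9 and its terminal nitrogen, with a double bond now drawn between C9 and N4. So the formyl group and its hydrogen end up on the two ends of the C9, N4, N7 chain, in one step.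

How high is the saddle point for this? And how does the answer depend on the level that is asked? We need a convention here: what follows is electronic energy at B3LYP-D3(BJ)/def2-SVP in the gas phase wherever nothing else is named, with each barrier counted from the separated molecules. The saddle point and the minima on both sides were optimised at that level, and there we find a barrier in electronic energy above the separated molecules at B3LYP-D3(BJ)/def2-SVP in the gas phase that comes to 4.3 kcal/mol.

Now we keep those structures and ask the other levels for single points, one name at a time. What does the next level say? It returns a barrier in electronic energy above the separated molecules at M06-2X/def2-TZVP//B3LYP-D3(BJ)/def2-SVP in the gas phase that comes to 10.8 kcal/mol. Against the geometry's own level, going from B3LYP-D3(BJ)/def2-SVP to M06-2X/def2-TZVP//B3LYP-D3(BJ)/def2-SVP, in electronic energy in the gas phase, raises the barrier, counted from the separated molecules, by 6.4 kcal/mol.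

And the third level? Here the computed result is a barrier in electronic energy above the separated molecules at ωB97M-V/def2-TZVP//B3LYP-D3(BJ)/def2-SVP in the gas phase that comes to 11.8 kcal/mol. Set against our starting value, going from B3LYP-D3(BJ)/def2-SVP to ωB97M-V/def2-TZVP//B3LYP-D3(BJ)/def2-SVP, in electronic energy in the gas phase, raises the barrier, counted from the separated molecules, by 7.5 kcal/mol.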